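In the reaction `CC(C)(c1cc(F)cc(F)c1)[CH:7]=[O+:5][BH3-:4]>>CC(C)(c1cc(F)cc(F)c1)[CH2:7][O:5][BH2:4]`, the groups on the reacting atoms can be read off directly. C7 bears one hydrogen and is joined to a carbon that carries two methyl groups and a phenyl ring; this neighbouring carbon has no hydrogen of its own. The phenyl ring has a fluorine atom at each of its two meta positions, and neither fluorine stands on a labelled atom. On its other side, C7 is joined to O5 by a double bond, and O5 is joined to B4 by a single bond. B4 bears three hydrogens, one of them named H4. The formal charges stand on O5, positive, and on B4, negative, and the molecule as a whole is neutral. As drawn, from left to right, this step is a hydride shift from boron to carbon in the Lewis adduct of a borane and a carbonyl compound. H4 is the hydrogen that changes its partner: the B4-H4 bond breaks, and the H4-C7 bond forms. The C7-O5 bond drops to a single bond. Between O5 and B4 the drawn structures show a single bond on both sides. The bonds of the methyl groups and of the phenyl ring are absent from the list of bonds that change. In the product `[BH2:4][O:5][CH2:7]C(C)(C)c1cc(F)cc(F)c1`, C7 is a methylene carbon with four single bonds, and H4 is one of its two hydrogens; O5 is neutral and links C7 to B4; B4 is neutral and holds two hydrogens beside O5. Barriers from the reactant at its lowest located minimum, in electronic energy, in the gas phase, on geometries optimised at B3LYP-D3(BJ)/def2-SVP. -1.0 kcal/mol: by so much this step's barrier moves from B3LYP-D3(BJ)/def2-SVP, 17.1 kcal/mol, to B3LYP-D3(BJ)/def2-TZVP, 16.1 kcal/mol. Its class, 30 steps computed alike, has a median of -0.7 kcal/mol for that change, with eight of ten from -1.2 kcal/mol to -0.4 kcal/mol: this step lies inside that span. Add the class's median to a barrier at B3LYP-D3(BJ)/def2-SVP: in eight of ten or more of these steps the sum lay within 0.5 kcal/mol of the barrier at B3LYP-D3(BJ)/def2-TZVP; on a next step of the class allow for as much. Tried on this step: 16.4 kcal/mol expected, 16.1 kcal/mol found at B3LYP-D3(BJ)/def2-TZVP: off by 0.3 kcal/mol, inside the allowance.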